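Which bonds change between the labelled atoms in the step `C/[CH:9]=[C:3](\O)[N:2](C)[C:8](N)=O>>C[CH:9]([C:8](N)=O)/[C:3](O)=[N:2]/C`, and how does the barrier of this step stand among the steps of its class?

The bond C8-C9 has to be made and the bond N2-C8 has to be broken. Steps of two public data sets, computed anew, with the same pattern of forming, breaking and order-changing bonds between the same elements make up its class.

The reactant is an open-chain urea. Its nitrogen N2 carries three groups: a methyl group, the carbonyl carbon C8 and the alkene carbon C3. C8 bears a doubly bonded oxygen and an amino group, and both stay on C8 through the step. C3 bears a hydroxyl group and is double-bonded to C9, which bears one hydrogen and a methyl group. As drawn, the methyl group on C9 and the hydroxyl group on C3 stand on the same side of that double bond. The molecule holds no ring and no formal charge.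

Four bonds change, all among the atoms N2, C3, C9 and C8. The carbamoyl group passes across C3, from the nitrogen to the carbon at the other end of the double bond: N2-C8 breaks and C8-C9 forms. N2-C3 rises to a double bond, and C3-C9 drops to a single bond. At the saddle point the reacting atoms N2, C3, C9 and C8 form a ring of four atoms. No hydrogen changes its atom in the step.

In the product, C9 is a saturated carbon that bears a primary amide group through the new bond to C8. C3 keeps its hydroxyl group and now has a double bond to N2, which bears the methyl group and no carbonyl carbon. As drawn, that methyl group and the hydroxyl group stand on the same side of the new double bond.

Electronic energies in the gas phase, barriers from the minimum at the reactant end of the path; both levels on geometries from B3LYP-D3(BJ)/def2-SVP. 52.9 kcal/mol at B3LYP/def2-SVP, 53.1 kcal/mol at B3LYP-D3(BJ)/def2-SVP: this step's barrier moves by +0.2 kcal/mol between the two. The class's own record, 196 steps computed alike: a median move of -0.1 kcal/mol, eight of ten from -1.3 kcal/mol to +0.7 kcal/mol: this step lies inside that span. The class's median move, -0.1 kcal/mol, is small: what counts on a next step of this class computed alike is the allowance: the barrier at B3LYP/def2-SVP with the median added came within 1.2 kcal/mol of the barrier at B3LYP-D3(BJ)/def2-SVP in eight of ten or more of these steps. For this step the sum is 52.8 kcal/mol and the barrier at B3LYP-D3(BJ)/def2-SVP 53.1 kcal/mol: 0.3 kcal/mol apart, within the allowance; without the median added the miss is 0.2 kcal/mol; this step is one of the 196 steps counted.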